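`C1C[C:9]([CH:5]=[CH2:2])=[CH:7]C1.O=C[CH:6]=[CH2:4]`

Notes to self on what "the barrier" means for this cycloaddition. Bonds to track: C2-C6 forms and C7-C4 forms. Inside the diene, C2-C5 drops to a single bond, C9-C7 drops to a single bond, and C5-C9 rises to a double bond; in the aldehyde partner, C6-C4 drops to a single bond. The diene is `C1C[C:9]([CH:5]=[CH2:2])=[CH:7]C1`, a vinyl group on a five-membered ring, and the other partner is `O=C[CH:6]=[CH2:4]`. The product `O=C[C@H:6]1[CH2:2][CH:5]=[C:9]2CCC[C@H:7]2[CH2:4]1` carries a new six-membered ring joined to the old ring at C9 and C7. At the transition state the reacting atoms form a ring of six atoms, endo, with the diene s-cis.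

There is one saddle point here. How high is it, and how does the answer depend on which kind of energy I quote?

Convention for these notes: energies are given in electronic energy at ωB97M-V/def2-TZVP//B3LYP-D3(BJ)/def2-SVP in the gas phase, unless something else is named, and a barrier is counted from the separated molecules. On that basis the calculation finds a barrier of 14.5 kcal/mol in electronic energy above the separated molecules at ωB97M-V/def2-TZVP//B3LYP-D3(BJ)/def2-SVP in the gas phase.

Next rung on the ladder: going from electronic energy to electronic energy with zero-point energy at B3LYP-D3(BJ)/def2-SVP in the gas phase raises the barrier, counted from the separated molecules, by 2.0 kcal/mol. With that term included, the saddle point stands at a barrier of 16.5 kcal/mol in electronic energy with zero-point energy above the separated molecules at ωB97M-V/def2-TZVP//B3LYP-D3(BJ)/def2-SVP in the gas phase.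

The enthalpy of activation is the enthalpy of the transition state minus that of the starting materials, meaning the electronic difference plus zero-point and thermal terms. For this step it comes out as a barrier of 15.5 kcal/mol in enthalpy above the separated molecules at ωB97M-V/def2-TZVP//B3LYP-D3(BJ)/def2-SVP in the gas phase.

Then the free energy, where the bookkeeping matters for a step with two separate reactants: going from electronic energy to free energy (harmonic, 1 atm) at B3LYP-D3(BJ)/def2-SVP in the gas phase raises the barrier, counted from the separated molecules, by 15.3 kcal/mol. The computed value is a barrier of 29.8 kcal/mol in free energy (harmonic, 1 atm) above the separated molecules at ωB97M-V/def2-TZVP//B3LYP-D3(BJ)/def2-SVP in the gas phase.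

What does the treatment of the low modes do? With it, I get a barrier of 30.2 kcal/mol in free energy (low modes after Grimme, 1 atm) above the separated molecules at ωB97M-V/def2-TZVP//B3LYP-D3(BJ)/def2-SVP in the gas phase.

What does the standard state do? Keeping the harmonic treatment, the step has a barrier of 27.9 kcal/mol in free energy (harmonic, 1 M) above the separated molecules at ωB97M-V/def2-TZVP//B3LYP-D3(BJ)/def2-SVP in the gas phase. With both changes applied, the value to quote is a barrier of 28.3 kcal/mol in free energy (low modes after Grimme, 1 M) above the separated molecules at ωB97M-V/def2-TZVP//B3LYP-D3(BJ)/def2-SVP in the gas phase.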